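The case begins with the drawn structures: `CC1(C)[C@@H](C[OH:9])CC[C@@]1(C)Cn1ccc(=O)[nH]c1=O.CC(C)[C:2](=O)[n+:5]1ccc(N2CCCC2)cc1.CC(C)C(=O)[O-:1]>>CC(C)[C:2](=O)[O:9]C[C@H]1CC[C@@](C)(Cn2ccc(=O)[nH]c2=O)C1(C)C.CC(C)C(=O)[OH:1].c1c[n:5]ccc1N1CCCC1`. The substrate is a five-membered carbocycle with a hydroxymethyl arm and, on a methylene group, a six-membered ring bearing two carbonyl groups. Its hydroxyl group is O9-H9. In the isobutyryl pyrrolidinopyridinium, the acyl carbon C2 carries an isopropyl group and is bonded to the ring nitrogen N5, which bears the formal positive charge. The isobutyrate bears the formal negative charge on O1. On the right of the scheme, O9 is bonded to C2 in the ester, the former H9 sits on O1 in the acid, and N5 belongs to a neutral pyridine ring. Thus O9-C2 and H9-O1 form, while C2-N5 and O9-H9 break.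

The step is an acyl transfer from an acyl pyridinium ion to an alcohol, with a carboxylate taking the proton.

The forecaster had the structures, the bonds that change, the method and what was asked, and no number. The forecaster pictured a tight ion pair in the gas phase, with the carboxylate held near the acylpyridinium by charge attraction. Part of the cost should be weakening that ion pairing, since the anion would have to stay close to the hydroxyl proton. The forecaster reasoned that the pyrrolidine donor makes the pyridinium a somewhat less eager acylating agent. The forecaster argued that the pyridine is a good leaving group and that charge is neutralised in the step. The forecaster concluded that the barrier above the ion pair would come from the balance of these factors. For the proton, the forecaster reasoned that an alkoxide is far more basic than a carboxylate. It expected H9 to move substantially towards O1 as O9 bonds to C2. At the saddle point, H9 should be shared but past the midpoint and closer to O1, with O9-H9 clearly stretched.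

Behind both energies and geometries stands OrbMol v2, a neural network potential. The potential mimics ωB97M-V/def2-TZVPD. A small network taught on like steps at the potential's target DFT level adjusted the electronic energies and left the geometries unchanged.

The scale is gas-phase electronic energy, from the reactant-side minimum; at the start of the path the molecules form one complex.

The energy balance of the step is a -19.8 kcal/mol reaction energy between the two end minima, where the products stay together as one complex. For the saddle point, the computation finds a barrier that comes to 7.5 kcal/mol. The blind forecast of 14.0 kcal/mol for the barrier came out 6.5 kcal/mol too high. Only one starting conformer and arrangement of the partners was followed.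

The geometries come next. The reactant has a C2-N5 separation of 1.45 Å at the start of the path and O9-H9 at 1.00 Å at the start of the path. The product has an O9-C2 distance of 1.35 Å at the product end of the path and H9-O1 at 0.97 Å at the path's product end.

The bond orders are Wiberg values, from GFN2-xTB. Around C2, the optimised structure shows a bond order of 0.34 for O9-C2 in the transition state and a bond order of 0.85 for C2-N5. The distances around that carbon come to O9-C2 at 1.95 Å in the transition structure and C2-N5 at 1.51 Å at the saddle point.

Between its two oxygens, H9 shows a bond order of 0.44 for H9-O1 and a bond order of 0.39 for O9-H9. On the side of the carboxylate oxygen, the computed distance is H9-O1 at 1.19 Å at the saddle. The forecast of 1.16 Å for H9-O1 ended up 0.03 Å too short. The alcohol oxygen lies at O9-H9 at 1.23 Å at the saddle point. The guess of 1.27 Å for O9-H9 lay 0.04 Å too long. Zero-point energy is left out of the electronic energies, while a hydrogen moves in this step. At the end of this path the pyridine has left the carbon; a shallow tetrahedral adduct on the way is not ruled out at the reference level.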